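`CO[C@H]1[C@H](C)[C@@H:6]2[CH:3]=[N:8][C@H:5]1[N:2]=[N:9]2`

The cage as drawn carries its two substituents one atom away from the reacting centres. C5 and C6 are the bridgeheads of a bicyclic framework, and each is bonded to one nitrogen of the azo bridge: N2 to C5 and N9 to C6. The methoxy group stands on the saturated carbon next to C5, and the methyl group stands on the saturated carbon next to C6. These two carbons are bonded to each other and form one bridge. The imine forms another, with C3 bonded to C6 and N8 bonded to C5.

The reaction as drawn is `CO[C@H]1[C@H](C)[C@@H:6]2[CH:3]=[N:8][C@H:5]1[N:2]=[N:9]2>>CO[C@H]1[C@H](C)[CH:6]=[CH:3][N:8]=[CH:5]1.[N:9]#[N:2]`. C6-N9 and N2-C5 both break, and the azo unit leaves as dinitrogen. C6-C3 rises to a double bond, C5-N8 rises to a double bond, and N8-C3 drops to a single bond. What remains is a six-membered ring with a single nitrogen atom. The step drawn here, read from left to right, is a retro-Diels-Alder loss of dinitrogen from the bridged adduct of an azine and an alkene or allene.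

From the structures alone, the forecaster pictured the two bonds to the azo bridge stretching together in a symmetric movement. It reasoned that the imine bridge would keep the cage rigid. The forecaster expected this bridge to supply the pi partner for the step. The forecaster reasoned that the methoxy and methyl groups would act only as spectators. For the energy of the whole step, the forecaster thought that dinitrogen was an exceptionally stable small molecule. It reasoned that forming the triple bond would make the step downhill. The new carbon-carbon double bond in conjugation with the imine should be a further help.

Two quantities now need numbers: the height of the climb and the energy of the whole step. Unless something else is named, barriers are counted from the reactant at its lowest located minimum and given in electronic energy, in the gas phase, at ωB97M-V/def2-TZVP//B3LYP-D3(BJ)/def2-SVP. Between the cage and the two products the calculation locates an 11.0 kcal/mol barrier at ωB97M-V/def2-TZVP//B3LYP-D3(BJ)/def2-SVP in the gas phase, in electronic energy, above the reactant at its lowest located minimum. The blind forecast of 30.0 kcal/mol for the barrier in electronic energy above the reactant at its lowest located minimum at ωB97M-V/def2-TZVP//B3LYP-D3(BJ)/def2-SVP in the gas phase came out 19.0 kcal/mol too high.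

The same saddle point can also be counted from where the path itself begins, which gives a 10.5 kcal/mol barrier at ωB97M-V/def2-TZVP//B3LYP-D3(BJ)/def2-SVP in the gas phase, in electronic energy, above the minimum at the reactant end of the path.

Turning to the method, one set of structures, the saddle point and the minima on both sides as optimised at B3LYP-D3(BJ)/def2-SVP, gives a barrier in electronic energy above the reactant at its lowest located minimum in the gas phase of 7.9 kcal/mol at B3LYP-D3(BJ)/def2-SVP, 7.7 kcal/mol at B3LYP/6-31G(d), 12.6 kcal/mol at ωB97X-D/def2-SVP and 11.0 kcal/mol at ωB97M-V/def2-TZVP. Set against the geometry's own level, from B3LYP-D3(BJ)/def2-SVP to B3LYP/6-31G(d)//B3LYP-D3(BJ)/def2-SVP the barrier, counted from the reactant at its lowest located minimum, moves by 0.2 kcal/mol: the two values count as about the same; both barriers are in electronic energy in the gas phase. From B3LYP-D3(BJ)/def2-SVP to ωB97X-D/def2-SVP//B3LYP-D3(BJ)/def2-SVP the barrier, counted from the reactant at its lowest located minimum, rises by 4.7 kcal/mol; both barriers are in electronic energy in the gas phase.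

The path ends with a reaction energy of -32.5 kcal/mol at ωB97M-V/def2-TZVP//B3LYP-D3(BJ)/def2-SVP in the gas phase, in electronic energy, between the minima at the two ends of the path. The geometry's own level has a reaction energy of -30.6 kcal/mol at B3LYP-D3(BJ)/def2-SVP in the gas phase, in electronic energy, between the minima at the two ends of the path. The two sides show a reaction energy of -33.3 kcal/mol at ωB97M-V/def2-TZVP//B3LYP-D3(BJ)/def2-SVP in the gas phase, in electronic energy, between the separate, relaxed molecules of the two sides. The blind forecast of -45.0 kcal/mol for the reaction energy in electronic energy between the separate, relaxed molecules of the two sides at ωB97M-V/def2-TZVP//B3LYP-D3(BJ)/def2-SVP in the gas phase came out 11.7 kcal/mol too low.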